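`CCC[N+:7]([BH-:2](C)C)=[CH2:1]`

Student: What does swapping the group on N7 from propyl to 3-chlorophenyl do to this shift of hydrogen from boron to carbon?

Tutor: Look at the two bonds in the propyl reaction, `CCC[N+:7]([BH-:2](C)C)=[CH2:1]>>CCC[N:7]([B:2](C)C)[CH3:1]`: H2-C1 has to form and B2-H2 has to break. H2 travels from B2 to C1, and C1-N7 drops to a single bond. In the reactant, B2 carries a formal negative charge and N7 a formal positive charge, and in the product both are neutral. C1 starts as a methylene end and finishes as a methyl group on N7, while B2 keeps its two methyl groups throughout.

Now compare the two reactants, `[CH2:1]=[N+:7](CCC)[BH-:2](C)C` and `[CH2:1]=[N+:7]([BH-:2](C)C)c1cccc(Cl)c1`. The reacting atoms are the same, and the one change is the group on N7. The propyl chain is attached there through a chain carbon, the 3-chlorophenyl group through a ring carbon. N7 is bonded to both B2 and C1, the atom that gives up H2 and the atom that takes it up. The varied group therefore sits one bond from each of those two atoms.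

Two questions are open. Does the barrier move when the group changes, and in which direction? And what do the reacting atoms look like at each transition state?

Now the energies: Unless something else is named, an energy here is an electronic energy at ωB97M-V/def2-TZVP on geometries from B3LYP-D3(BJ)/def2-SVP in the gas phase and a barrier is counted from the reactant at its lowest located minimum. On the barrier, going from the 3-chlorophenyl member to the propyl member raises the barrier in electronic energy above the reactant at its lowest located minimum at ωB97M-V/def2-TZVP//B3LYP-D3(BJ)/def2-SVP in the gas phase by 2.6 kcal/mol, from 24.9 kcal/mol to 27.5 kcal/mol.

Next come the two transition states. By bond order is meant the Wiberg bond order in the IAO basis, by charge the IAO charge, at B3LYP-D3(BJ)/def2-SVP. Where on the path does each saddle point lie? The transition state is early in both members. How far have H2-C1, the forming bond, and then B2-H2, the breaking bond, come in each member, and what charges sit on H2 and C1? The two members are about the same in the share of its change in bond order that H2-C1 has made, the share of its change in bond order that B2-H2 has made, the charge on H2 and the charge on C1, all at the transition state.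

That leaves B2, the boron atom bonded to N7. In the calculation, the charge on B2 at the transition state of the propyl member, 0.07 e, is more negative than that at the transition state of the 3-chlorophenyl member, 0.10 e.

Where does the step end for each member? For the products `CCCN(C)B(C)C` and `CB(C)N(C)c1cccc(Cl)c1`, the reaction energy in electronic energy between the reactant and the product, each at its lowest located minimum at ωB97M-V/def2-TZVP//B3LYP-D3(BJ)/def2-SVP in the gas phase for the 3-chlorophenyl member, -38.5 kcal/mol, is lower than that for the propyl member, -34.7 kcal/mol.

Last, put this pair of barriers beside the pair you already have: the barrier in electronic energy above the reactant at its lowest located minimum at B3LYP-D3(BJ)/def2-SVP in the gas phase for the 3-chlorophenyl member, 24.6 kcal/mol, is lower than that for the propyl member, 28.1 kcal/mol.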